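Start with what sits where. The diene `[CH2:9]=[CH:6]/[CH:2]=[CH:8]/OC(C)=O` is a chain of four carbons, C8, C2, C6 and C9, with the acetoxy group attached through oxygen at C8 and a bare methylene end at C9. C2 and C6 carry nothing but hydrogen. The dienophile `N#C/[CH:4]=[CH:1]/C#N` is a pair of carbons, C4 and C1, with one cyano group on each, drawn trans across the double bond.

Now the bonds. Two bonds form, C9-C4 and C8-C1. C6-C2 rises to a double bond, while C9-C6, C2-C8 and C4-C1 each drop to a single bond. The product is a six-membered ring with its double bond between C2 and C6, and with C8, C1 and C4 as three neighbouring stereocentres. At the transition state the reacting atoms form a ring of six atoms on both paths.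

Where is the fork, then? Both paths make the same bonds. Path 2 ends at `CC(=O)O[C@@H:8]1[CH:2]=[CH:6][CH2:9][C@@H:4](C#N)[C@@H:1]1C#N` and path 1 at `CC(=O)O[C@H:8]1[CH:2]=[CH:6][CH2:9][C@@H:4](C#N)[C@@H:1]1C#N`, and these two drawings differ in the configuration at C8 alone.

The forecaster reasoned that a trans dienophile would point one cyano group under the diene and the other outward on either approach. The forecaster pictured path 2 with the cyano group on C1 inward and path 1 with the cyano group on C4 inward. The acetoxy group on C8 was expected to stand at the outside position of the diene, facing the substituents of C1. In path 1 that group should press against the outward cyano group on C1, and this contact should push the barrier up. In path 2 only the hydrogen on C1 would face the acetoxy group. The forecaster thought that the oxygen would concentrate electron density at C2, and that the inward cyano group of path 2 would gain from lying near it. The inward cyano group of path 1 would lie near C6, with a weaker benefit. The forecaster expected that path 2 would have the lower barrier and it guessed a figure for the gap.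

The level is ωB97M-V/def2-TZVP//B3LYP-D3(BJ)/def2-SVP in the gas phase and the energies are given in electronic energy, unless something else is named; a barrier is counted from the separated molecules. The blind forecast that path 2 would have the lower barrier holds: the barrier in electronic energy above the separated molecules at ωB97M-V/def2-TZVP//B3LYP-D3(BJ)/def2-SVP in the gas phase on path 2, 13.9 kcal/mol, is lower than that on path 1, 15.6 kcal/mol. As for the size of the gap, the blind forecast of 1.2 kcal/mol for the gap by which path 2 would lie below the other, both barriers taken in electronic energy above the separated molecules at ωB97M-V/def2-TZVP//B3LYP-D3(BJ)/def2-SVP in the gas phase, came out 0.5 kcal/mol too small, which counts as a hit.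

Next, the two saddle points, looking at the new bonds. For path 2 the optimised structure has lengths of 2.18 Å for C9-C4 and 2.32 Å for C8-C1 at the transition state of path 2. Path 1 comes with lengths of 2.15 Å for C9-C4 and 2.36 Å for C8-C1 at the transition state of path 1.

Back to the fork: path 2 is favoured over path 1, of the paths computed, and the barrier in electronic energy above the separated molecules at ωB97M-V/def2-TZVP//B3LYP-D3(BJ)/def2-SVP in the gas phase of path 2 lies 1.7 kcal/mol below that of path 1.

What differs between the two transition states? The place to look is the bond at the acetoxy carbon, and there C8-C1 at the transition state of path 2, 2.32 Å, is shorter than that bond at the transition state of path 1, 2.36 Å. For the remaining comparisons, the bond orders are of Wiberg's kind, in the IAO basis and the charges are IAO charges, at B3LYP-D3(BJ)/def2-SVP. The transition state is early in both paths. The two paths are about the same in the C9-C4 distance, the charge on C9, the charge on C8, the charge on C4 and the charge on C1, all at the transition state.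

On the product side, the reaction energy in electronic energy between the separate, relaxed molecules of the two sides at ωB97M-V/def2-TZVP//B3LYP-D3(BJ)/def2-SVP in the gas phase on path 1, -47.7 kcal/mol, and that on path 2, -48.1 kcal/mol, are about the same. Last, the same two saddle points once more: the barrier in electronic energy above the separated molecules at B3LYP-D3(BJ)/def2-SVP in the gas phase on path 1, 9.6 kcal/mol, is higher than that on path 2, 8.1 kcal/mol.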